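Question: how does `N#C[C@H](N)C1CC1` pass in a single step into `C=CC[NH2+][CH-]C#N`, which bonds change along the path, and how high is the barrier?

Start with what the drawn structures show. In the labelled reactant `N#C[C@H:6]([NH2:3])[CH:2]1[CH2:4][CH2:5]1`, C6 is a stereocentre that carries four different things: the cyano group, the amino nitrogen N3, a hydrogen and the ring carbon C2. C2 belongs to a three-membered carbon ring whose other members are the two methylene carbons C4 and C5. In the labelled product `N#C[CH-:6][NH2+:3][CH2:5][CH:2]=[CH2:4]` the ring is gone. N3 now bears a formal positive charge and sits between C6 and C5, while C6 bears a formal negative charge and keeps the cyano group as its neighbour. The three former ring carbons make up an allyl chain on nitrogen. Reading one drawing against the other gives the list of changes. N3-C5 forms. C6-C2 breaks. C4-C5 breaks. C2-C4 rises to a double bond.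

What would one expect from these structures alone? The forecaster reasoned that the product carries two separated charges with no surroundings to steady them, so the barrier should be set well above that of an ordinary rearrangement that merely shifts bonds. The forecaster pictured the nitrogen lone pair attacking C5 as the opening motion, and it reasoned that positive charge would then build on N3. Only then, in the forecaster's view, would cleavage of C6-C2 pay, since electron density could flow into C2-C4 while the cyano group would take up the negative charge. N3-C5 was therefore expected to change before C6-C2. The forecaster argued that a step ending so high in energy should have a transition state like the product, so it guessed a late one. The forecaster concluded that the two separated events would give a path in two stages over a single transition state.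

Now follow the computed path from the reactant end. Two conventions are needed for that. For the energies, the level is B3LYP-D3(BJ)/def2-SVP in the gas phase and the energies are given in electronic energy, unless something else is named; a barrier is counted from the minimum at the reactant end of the path. For the bonds, by bond order is meant the Wiberg bond order in the IAO basis.

The place to look on the way up is the triangle of N3, C5 and C4, along with the exocyclic bond at C2: 26% into the stretch of the path in which the bonds change, the electronic energy at B3LYP-D3(BJ)/def2-SVP in the gas phase stands at 59.5 kcal/mol above the minimum at the reactant end of the path; N3-C5 is 2.32 Å long (bond order 0.10), C6-C2 is 1.69 Å long (0.82), C4-C5 is 2.04 Å long (0.78).

Where does the top of the path lie? The transition state lies at 56% of the stretch of the path in which the bonds change. On its character, the blind forecast that the transition state would be late does not hold: judged by how far the bond changes have come, the transition state is central. The height at that point comes out as a barrier of 78.0 kcal/mol in electronic energy above the minimum at the reactant end of the path at B3LYP-D3(BJ)/def2-SVP in the gas phase. A single-point energy on the same geometries gives a barrier of 88.0 kcal/mol in electronic energy above the minimum at the reactant end of the path at ωB97M-V/def2-TZVP//B3LYP-D3(BJ)/def2-SVP in the gas phase. Set against the path's own value, the blind forecast of 58.0 kcal/mol for the barrier in electronic energy above the minimum at the reactant end of the path at B3LYP-D3(BJ)/def2-SVP in the gas phase lies 20.0 kcal/mol under the calculated value.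

Past the top, the same three bonds are worth a second look on the descent toward the product: 77% into the stretch of the path in which the bonds change, the electronic energy at B3LYP-D3(BJ)/def2-SVP in the gas phase stands at 70.5 kcal/mol above the minimum at the reactant end of the path; N3-C5 is 1.85 Å long (bond order 0.66), C6-C2 is 2.20 Å long (0.23), C4-C5 is 2.39 Å long (0.14).

Do the bonds change one after the other? The midpoints of the three changes can be placed along the path: C4-C5 is half changed at 48% of the stretch of the path in which the bonds change, C6-C2 is half changed at 55% of that stretch, and N3-C5 is half changed at 59% of that stretch. As to the sequence of the nitrogen attack and the exocyclic cleavage, the blind forecast that N3-C5 would change before C6-C2 along the path stays open: the calculation does not settle it. The forecast that the path would run in two stages does not hold: along the path the bonds change in one stage.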